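The reaction `CC(C)(C)[CH2:3][C:5][N:4](C)C>>CC(C)(C)/[CH:3]=[CH:5]/[N:4](C)C` calls for one bond to be made and one to be broken, both at the hydrogen H3. H3-C5 forms. H3-C3 breaks. As drawn, from left to right, this step is a 1,2-shift of hydrogen in a singlet carbene. The reactant, `C[N:4](C)[C:5][CH2:3]C(C)(C)C`, is a neutral open chain with no ring and no formal charge on any atom. Its carbene centre is C5, which carries two neighbours and no hydrogen: the nitrogen N4 on one side and the carbon C3 on the other. N4 bears two methyl groups, which gives this nitrogen three carbon neighbours, C5 among them, and no hydrogen. C3 is a methylene carbon with four neighbours: the hydrogen H3, a second hydrogen that carries no label and stays on C3, the carbene carbon C5, and the central carbon of a tert-butyl group. C3 and C5 are directly bonded in the reactant, so H3 passes between neighbouring atoms. The tert-butyl group and the two methyl groups on N4 lie outside the reacting atoms and appear unchanged on both sides of the arrow. Reactant and product are isomers: no atom enters or leaves. In the product, `C[N:4](C)/[CH:5]=[CH:3]/C(C)(C)C`, C3-C5 rises to a double bond. C5 now bears the former H3 and N4, and C3 bears its unnamed hydrogen and the tert-butyl group, with the tert-butyl and dimethylamino groups drawn on opposite sides of the double bond. Counted from the reactant at its lowest located minimum: electronic energies, gas phase, geometries from B3LYP-D3(BJ)/def2-SVP throughout. Between B3LYP/def2-SVP and B3LYP-D3(BJ)/def2-SVP this step's barrier moves by +0.5 kcal/mol: from 29.4 kcal/mol to 29.9 kcal/mol. In its class, 117 steps computed alike, the same change comes to +0.3 kcal/mol in the median and to between 0.0 kcal/mol and +1.3 kcal/mol in eight of ten: this step lies inside that span. Between B3LYP/def2-SVP and B3LYP-D3(BJ)/def2-SVP the class's median move is small, +0.3 kcal/mol: on a next step of this class computed alike it is the allowance that counts: 1.0 kcal/mol around the barrier at B3LYP/def2-SVP with the median added, as in eight of ten or more of these steps. For this step too the sum came within the allowance: 29.7 kcal/mol, 0.2 kcal/mol from its barrier at B3LYP-D3(BJ)/def2-SVP; with nothing added the two barriers lie 0.5 kcal/mol apart; this step is itself among the 117 steps counted.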